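`C[C:6]#[N+:4][C-:3](c1cccc(C#N)c1)[CH:8]=[CH2:7]`

Look at what the drawing puts on the reacting atoms: a methyl group on C6 and, on C3, a vinyl group made up of C8 and C7, beside a phenyl ring with a cyano group in the meta position. Here is the step: `C[C:6]#[N+:4][C-:3](c1cccc(C#N)c1)[CH:8]=[CH2:7]>>C[C:6]1=[N:4][C:3](c2cccc(C#N)c2)=[CH:8][CH2:7]1`. The step drawn here, read from left to right, is a 1,5-electrocyclisation of a C-vinyl nitrile ylide.

What do you have on the left? One open-chain molecule, with the atoms C6, N4, C3, C8 and C7 in a row. It has a positive formal charge on N4 and a negative formal charge on C3. C6 and N4 are joined by a triple bond, and C8 and C7 by a double bond. And on the right? One neutral molecule, a five-membered ring with one nitrogen in it, and the formal charges are gone. Which bond is new? C6-C7 forms, and it closes the ring by tying C6 to the methylene end of the vinyl group. Which bond is gone? None is drawn as broken: what you see elsewhere is a new placing of the multiple bonds. C6-N4 is drawn triple on the left and double on the right. C8-C7 drops to a single bond. C3-C8 rises to a double bond. How many pi bonds can you count in the chain? Three on the left, and two in the ring on the right.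

Everything here is at B3LYP-D3(BJ)/def2-SVP in the gas phase, the geometries and harmonic frequencies too; the class is one in which one molecule becomes another; each reaction energy is the difference between the reactant and the product, each at its lowest located minimum: what the product side has, less what the reactant side has; free energies are for ideal gases at 298.15 K, each species at 1 atm. This step's reaction energy is -43.0 kcal/mol in electronic energy and -39.4 kcal/mol in free energy: a correction of +3.6 kcal/mol. Of this correction +0.9 kcal/mol is zero-point energy and thermal enthalpy and +2.7 kcal/mol the entropy term. Across all classes, over 14,077 computed steps in which one molecule becomes another (none larger than 26 non-hydrogen atoms), the median of the corrections is 0.0 kcal/mol and four in five fall between -1.7 kcal/mol and +2.8 kcal/mol; for a step whose class is not counted, that gives: the electronic reaction energy as it stands, margin 2.8 kcal/mol. Among 99 counted steps of this class the median correction is +3.4 kcal/mol; +2.6 kcal/mol to +4.0 kcal/mol holds four in five; this step lies inside that range. On a further step of the class the estimate of the reaction energy in free energy is its electronic reaction energy plus 3.4 kcal/mol, give or take 0.8 kcal/mol (how far that range reaches from its median); the margins told here describe the correction's spread, not the reaction energy's accuracy. On this step the coarser rule adds nothing: -43.0 kcal/mol against -39.4 kcal/mol computed, 3.6 kcal/mol apart, outside the coarser rule's margin of 2.8 kcal/mol. The class's rule yields -43.0 kcal/mol plus 3.4 kcal/mol, that is -39.6 kcal/mol, and leaves 0.2 kcal/mol to the computed -39.4 kcal/mol: inside the class's margin of 0.8 kcal/mol; here the class's rule comes nearer. This step's electronic reaction energy is better taken from ωB97M-V/def2-TZVP, which on the same geometries gives -52.5 kcal/mol.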